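Which groups sit at the reacting atoms? In the diene `CO[C:5](=[CH2:4])/[CH:1]=[CH:7]/OC`, a methoxy group sits on C5 and another on the end carbon C7, while the other end, C4, is a bare methylene. C1, between C5 and C7, carries one hydrogen. In the alkyne `N#C[C:3]#[CH:6]`, C3 bears the cyano group and C6 carries one hydrogen. The whole step is `CO[C:5](=[CH2:4])/[CH:1]=[CH:7]/OC.N#C[C:3]#[CH:6]>>CO[C:5]1=[CH:1][C@H:7](OC)[CH:6]=[C:3](C#N)[CH2:4]1`. The step drawn here, read from left to right, is a Diels-Alder reaction with an alkyne as the dienophile.

Which new bonds join the two molecules? C4-C3 forms between the methylene end and the carbon with the cyano group. C7-C6 forms between the diene end with the methoxy group and the hydrogen-bearing alkyne carbon.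

What becomes of the bonds drawn in the reactants? C4-C5 drops to a single bond, and so does C1-C7. C5-C1 rises to a double bond. C3-C6, triple in the alkyne, is a double bond in the product.

What is new in the product `CO[C:5]1=[CH:1][C@H:7](OC)[CH:6]=[C:3](C#N)[CH2:4]1`? It has a six-membered carbon ring. C4 is a ring methylene, C3 holds the cyano group on the new ring double bond, and C7 is a stereocentre bearing methoxy and hydrogen.

The geometries come from B3LYP-D3(BJ)/def2-SVP; the barriers, electronic energies in the gas phase, count from the separated molecules. From B3LYP/def2-SVP to B3LYP-D3(BJ)/def2-SVP this step's barrier goes from 23.4 kcal/mol to 15.3 kcal/mol: by -8.1 kcal/mol. In its class the 377 steps computed alike have a median move of -9.7 kcal/mol; the middle eight tenths reach from -11.3 kcal/mol to -8.0 kcal/mol: this step lies inside that span. What carries over to a next step computed alike is the barrier at B3LYP/def2-SVP plus the class's median, with an allowance of 1.7 kcal/mol, as an estimate of the barrier at B3LYP-D3(BJ)/def2-SVP: no fewer than eight of ten counted steps lay within the allowance. If nothing is added, this step's barrier at B3LYP/def2-SVP is 8.1 kcal/mol off the one at B3LYP-D3(BJ)/def2-SVP; the sum with the median is 13.7 kcal/mol, 1.6 kcal/mol the distance left: within the allowance. This step is one of the 377 steps counted.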